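The case opens at the reactant end of the path, before any bond has started to change. The step as drawn is `COC(=O)[C@:2]12[C@](C)(SC)C[C@H:1]([CH:3]=[CH:5]1)[O:4][C:9]2=O>>COC(=O)[C:2]1=[CH:5][CH:3]=[CH:1]C[C@@]1(C)SC.O=[C:9]=[O:4]`. As drawn, from left to right, this step is a retro-Diels-Alder loss of carbon dioxide from the bicyclic adduct of a 2-pyrone and an alkene.

The reactant, `COC(=O)[C@@:2]12[CH:5]=[CH:3][C@@H:1](C[C@@]1(C)SC)[O:4][C:9]2=O`, is a bicyclic lactone with C2 and C1 as its two bridgeheads. Three bridges of two atoms each join these bridgeheads. One is the alkene unit of C3 and C5, with C5 on C2 and C3 on C1. The second is the lactone unit of C9 and O4, with C9 on C2 and O4 on C1; C9 also carries the carbonyl oxygen of the lactone. The third is saturated: a quaternary carbon on C2 and a methylene group on C1.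

The substituents at these atoms are unevenly spread. C2 carries a methyl ester group and has no hydrogen. The quaternary carbon bonded to C2 carries a methyl group and a methylthio group, so the sulfur stands one atom away from C2. C1 carries one hydrogen, and C3 and C5 carry one hydrogen each.

Two bonds break in this step: C2-C9 and C1-O4. The lactone unit leaves as carbon dioxide, `O=[C:9]=[O:4]`, and O4-C9 rises to a double bond. In the carbocycle that remains, C2-C5 rises to a double bond, C3-C1 rises to a double bond, and C5-C3 drops to a single bond.

The other product, `COC(=O)[C:2]1=[CH:5][CH:3]=[CH:1]C[C@@]1(C)SC`, is a six-membered carbocycle with two conjugated ring double bonds. Its ester group stays on C2, which is now one end of the diene. The methyl and methylthio groups stay on the quaternary carbon, and the methylene group links that carbon to C1.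

The transition state has the s-trans shape: the non-reacting carbonyl group on C2 has its oxygen on the side of its bond to C2 away from the forming double bond C2-C5.

At B3LYP-D3(BJ)/def2-SVP in the gas phase: electronic energies, counted from the minimum at the reactant end of the path; a bond's progress is the share made of its change in Wiberg bond order between the path's two ends. 28.5 kcal/mol up to the saddle point, -15.8 kcal/mol from end to end of the path. The saddle point in numbers: C2-C9 1.84 Å (bond order 0.55) and C1-O4 2.13 Å (bond order 0.28). The 246 steps of its class, computed alike, have a median of 54% for how far the two breaking bonds have come at the saddle point, and eight of ten lie between 53% and 55%; here it is 54% on the mean: this step lies at that median. These steps split at their median reaction energy, -9.5 kcal/mol: the more downhill half has its saddle points at a median of 54%, the other half at 54%: within a point of each other: in this class the two halves do not part; this step is of the more downhill half. Three classes computed alike, in the order of their median reaction energies, each with that median and with the median of how far the bonds have come at its saddle points: a 1,3-dipolar cycloaddition of a nitrile oxide to a nitrile, 69 steps: -52.6 kcal/mol, 21%; this step's class, 246 steps: -9.5 kcal/mol, 54%; an addition of a carboxylic acid to a carbodiimide over a ring of six, giving the O-acylisourea, 47 steps: -5.9 kcal/mol, 48%. In 0 of every 100 steps of this step's class the bond that stands in C2-C9's place is further along at the saddle point than the one in C1-O4's, in 100 the other way round; in 0 the two are level or no call can be made; in this step C1-O4 is the further along. In this step's class the bonds have come within one point of the class's median in eight of ten or more of the steps: so much to allow for on a next step of the class. On the same geometries the more reliable ωB97M-V/def2-TZVP gives this step a barrier of 35.6 kcal/mol and a reaction energy of -10.7 kcal/mol.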